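I begin with the bonds, and I read them off this step: `[Au+:3]<-1(<-[P:5](C)(C)C)<-[C:1](#[C:4]1C)c1cn([C@H]2[C@H](O)C([C@H](O2)CO)=C)c(nc1[NH2:2])=O>>[Au:3](<-[P:5](C)(C)C)[C:1]1c2c(nc(=O)n(c2)[C@H]2[C@H](O)C([C@@H](CO)O2)=C)[NH2+:2][C:4]=1C`. By the drawing, C4-N2 forms while Au3-C4 breaks. What happens here is the attack of an ortho heteroatom on an aryl alkyne bound to gold. Now I look at the metal. Au3 holds C1 and C4 of the alkyne from the side. The ligands of Au3 at the start include trimethylphosphine. C1 carries the pyrimidinone ring and C4 carries a methyl group. N2 is the amino group on the neighbouring ring carbon. The ring nitrogen carries a sugar ring with a methylidene group. In the end drawing, Au3 stays on C1, and N2, C4, C1 and two ring carbons make a new ring. A neural network potential named OrbMol v2 gave both geometries and energies. I note the limits of the job. Just this one step of the cycle was computed. The system is a cation with one charge, computed without a counterion.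

The forecaster saw the structures, the type of step, the method and a remark on the start, and no number. The forecaster judged the gold fragment only a moderately hungry acid, its phosphine being a strong donor, and took the activation of C4 to be real but undramatic. The forecaster reasoned that N2 was a weak nucleophile: its lone pair was spread into the electron-poor pyrimidinone ring, and attack forced the nitrogen to pyramidalise and give up that conjugation, leaving the charge on an ammonium-like centre with nothing around it to house it. The closure also struck the forecaster as awkward, of the endo kind, with N2 reaching for the far alkyne carbon while the rigid ring and the linear alkyne bent. The methyl on C4 seemed to add some hindrance, yet also to support positive character there and push gold toward C1. From all this the forecaster settled on a substantial barrier and an uphill step, the new carbon-nitrogen and gold-vinyl bonds being offset by lost conjugation, ring strain and a poorly housed charge. The forecaster then reasoned that an uphill step implied a late saddle point, with the new bond already fairly short and gold well slipped toward C1.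

Now I turn to what the calculation found. OrbMol v2 was fitted to ωB97M-V/def2-TZVPD, and a small network taught at that level on similar steps corrected the electronic energies. The electronic energies hold no zero-point energy. The zero is the starting minimum, in gas-phase electronic energy. How tall is the climb? The path crosses a saddle point 20.8 kcal/mol above the start. The path began from one initial conformer. Where does it land? The step ends 2.7 kcal/mol above its start. That leaves a return barrier of 18.1 kcal/mol.

What happens to the new bond? At the top of the barrier C4-N2 is 2.23 Å, in the final form 1.52 Å. And the old hold on C4? Au3-C4 measures 2.84 Å at the top of the barrier, against 2.26 Å in the starting form and 3.10 Å in the final form. How does gold travel along the alkyne? Au3-C1 runs from 2.34 Å through 2.10 Å at the top of the barrier to 2.06 Å. In the starting form the angle Au3-C1-C4 is 71°, at the top of the barrier 113°, in the final form 130°. What does the alkyne do? C1-C4 moves from 1.23 Å in the starting form to 1.27 Å at the top of the barrier and to 1.34 Å in the final form. And the phosphine? At the top of the barrier the angle P5-Au3-C1 is 174°, in the final form 175°.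

I set the forecast beside all this. The forecast of 25.0 kcal/mol for the barrier came out 4.2 kcal/mol too high. For the end minus the start the forecast stood at 10.0 kcal/mol, 7.3 kcal/mol too high. Then I check the geometry. On C4-N2 in the transition state the forecaster gave 1.85 Å, which is 0.38 Å too short. The guess for Au3-C4 in the transition structure, 2.85 Å, ended up 0.01 Å too long.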